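`Cl[C:4]1=[C:9](Cl)[CH2:2][C:8](=[O:1])[CH2:6]1`

Which bonds change in the step below, and what barrier does it have in each of two kinds of calculation? Chlorine sits on C4 and on C9, the ketone oxygen O1 sits on C8, and C2 and C6 are methylene groups, each bonded to C8. As drawn, the reaction is `Cl[C:4]1=[C:9](Cl)[CH2:2][C:8](=[O:1])[CH2:6]1>>[O+:1]#[C-:8].Cl[C:4](=[CH2:6])[C:9](Cl)=[CH2:2]`. The step drawn here, read from left to right, is a cheletropic loss of carbon monoxide from a cyclic ketone to a diene.

The reactant is a ketone with a ring of five carbon atoms: C8, C6, C4, C9 and C2 in that order around the ring. C8 is the carbonyl carbon and bears O1 through a double bond. C4 and C9 are joined by the one carbon-carbon double bond of the ring, and each bears one chlorine atom and no hydrogen. C6 links C8 to C4, and C2 links C8 to C9; each of these two methylene carbons bears two hydrogen atoms. The same groups therefore stand on each side of C8.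

Two bonds break, C6-C8 and C2-C8, and each of them is a bond to the carbonyl carbon. No two atoms that are unbonded in the reactant become bonded. C6-C4 rises to a double bond, and C9-C2 rises to a double bond. C4-C9 drops to a single bond. C8-O1 rises to a triple bond. The carbon-chlorine and carbon-hydrogen bonds stay as drawn.

New on the right are a separate molecule of carbon monoxide, with a formal negative charge on C8 and a formal positive charge on O1, and an open chain in place of the ring, with C6 and C2 as its methylene ends and a chlorine atom on each of the inner carbons C4 and C9.

Gas phase, electronic energies, barriers from the reactant at its lowest located minimum; the geometries come from B3LYP-D3(BJ)/def2-SVP. Between B3LYP/def2-SVP and B3LYP-D3(BJ)/def2-SVP this step's barrier moves by -1.1 kcal/mol: from 56.8 kcal/mol to 55.7 kcal/mol. In its class, 378 steps computed alike, the same change comes to -1.1 kcal/mol in the median and to between -1.8 kcal/mol and -0.6 kcal/mol in eight of ten: this step lies inside that span. The barrier at B3LYP/def2-SVP with the class's median added came within 0.7 kcal/mol of the barrier at B3LYP-D3(BJ)/def2-SVP in eight of ten or more of these steps: allow for as much on a next step of the class. Tried on this step: 55.7 kcal/mol expected, 55.7 kcal/mol found at B3LYP-D3(BJ)/def2-SVP: off by 0.0 kcal/mol, inside the allowance.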